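For the step `C[N+:9](=[CH2:4])[CH2-:8].C[C:5](C)=[CH:1]C1CC1>>C[N:9]1[CH2:4][C:5](C)(C)[C@@H:1](C2CC2)[CH2:8]1`, which bonds change, what does the transition state look like, and how high is the barrier?

C5 carries two methyl groups, and its neighbour across the double bond, C1, carries one hydrogen and a cyclopropyl group. In the other molecule, N9 carries a methyl group and stands between two methylene ends, C4 and C8. Partner A is `[CH2:4]=[N+:9]([CH2-:8])C`, which bears C4, C8 and N9, and partner B is `C[C:5](C)=[CH:1]C1CC1`, which bears C1 and C5. The step drawn here, read from left to right, is a 1,3-dipolar cycloaddition of an azomethine ylide to an alkene.

Two bonds form, C4-C5 and C8-C1. So the methylene end C4 joins the carbon with the two methyl groups, and the methylene end C8 joins the carbon with the cyclopropyl group. C5-C1 drops to a single bond, and so does C4-N9. N9-C8 is drawn single on both sides of the arrow. The product holds a new five-membered ring with one nitrogen in it.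

The two alkene carbons carry different groups. Does one new bond then run ahead of the other, and how far has each come at the transition state? Which partner gives electrons, and what does it cost to bend each one into shape?

At the transition state the reacting atoms form a ring of five atoms, and the arrangement is exo. The optimised structure has lengths of 2.44 Å for C4-C5 and 2.51 Å for C8-C1 at the transition state. The product has C4-C5 measuring 1.57 Å at the product end of the path and C8-C1 measuring 1.54 Å. For the progress of these bonds, by bond order is meant the Wiberg bond order in the IAO basis, by charge the IAO charge, at B3LYP-D3(BJ)/def2-SVP. The transition state has C4-C5 with a bond order of 0.25 at the transition state and C8-C1 with a bond order of 0.24. Around the ring, the remaining bonds show C4-N9 with a bond order of 1.32, N9-C8 with a bond order of 1.34 and C5-C1 with a bond order of 1.59. The two forming bonds have made 25% of their change in bond order on average, and at the transition state, C4-C5 and C8-C1 are about equally far along. This is an early transition state, and along the path the bonds change in one stage.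

Now the direction of electron flow. Partner A has given up 0.11 e of charge at the transition state, and partner B has taken up 0.11 e of charge at the transition state. On the orbital side, the gap from the HOMO of partner B to the LUMO of partner A at B3LYP-D3(BJ)/def2-SVP, 6.0 eV, is larger than the gap from the HOMO of partner A to the LUMO of partner B at B3LYP-D3(BJ)/def2-SVP, 4.8 eV.

The cost of reaching this geometry comes next, and here energies are given in free energy (low modes after Grimme, 1 M) at ωB97X-D/def2-SVP//B3LYP-D3(BJ)/def2-SVP in the gas phase and a barrier is counted from the separated molecules, unless something else is named. For the bending of the two partners, the electronic distortion energy of partner A at B3LYP-D3(BJ)/def2-SVP in the gas phase, 6.0 kcal/mol, is smaller than that of partner B, 7.5 kcal/mol. Against this cost stands an electronic interaction energy of -13.3 kcal/mol between the two distorted partners at the transition state at B3LYP-D3(BJ)/def2-SVP in the gas phase.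

How high is the step as a whole? The calculation gives a 14.9 kcal/mol barrier at ωB97X-D/def2-SVP//B3LYP-D3(BJ)/def2-SVP in the gas phase, in free energy (low modes after Grimme, 1 M), above the separated molecules.

And where does it end? The step closes with a reaction energy of -58.5 kcal/mol at ωB97X-D/def2-SVP//B3LYP-D3(BJ)/def2-SVP in the gas phase, in free energy (low modes after Grimme, 1 M), between the separate, relaxed molecules of the two sides. For steps of this kind the more reliable ωB97M-V/def2-TZVP puts the reaction energy about 4 kcal/mol higher than ωB97X-D/def2-SVP does, which would make it about -54 kcal/mol in free energy for this step.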